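`COC[C@H]1[C@H](C(=O)OC)[C@@:8]2(C)[N:2]=[N:5][C@@H:7]1[N:6]=[N:9]2`

I start with the drawing. C8 carries a methyl group and sits next to the carbon with the ester group. C7 carries a hydrogen and sits next to the carbon with the methoxymethyl group. C7 and C8 are the bridgeheads. Three bridges join them: N2 and N5, N6 and N9, and the two substituted ring carbons. Here is the step: `COC[C@H]1[C@H](C(=O)OC)[C@@:8]2(C)[N:2]=[N:5][C@@H:7]1[N:6]=[N:9]2>>COC[C@H]1[C@H](C(=O)OC)[C:8](C)=[N:2][N:5]=[CH:7]1.[N:6]#[N:9]`.

As drawn, from left to right, this step is a retro-Diels-Alder loss of dinitrogen from the bicyclic adduct of an azine and an alkene.

I read off the changes. C8-N9 and N6-C7 break. N6 and N9 leave as dinitrogen, with N6-N9 rising to a triple bond. C8-N2 and C7-N5 rise to double bonds. N5-N2 drops to a single bond.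

Now I take up what a forecaster made of these structures. The forecaster reasoned that loss of dinitrogen would give a large driving force and that the transition state should therefore be early. The forecaster assumed that cleavage at the more substituted C8 would be eased, and that C8-N9 should therefore run ahead of N6-C7. It concluded that both bonds would stretch in one continuous stage, with one transition state and no intermediate. The forecaster argued that the second azo bridge would accept conjugation and that this should ease the barrier. The forecaster judged that the barrier should come from weighing the gain from dinitrogen against the cost of partly breaking two bonds.

Now I walk the path. What follows is electronic energy at B3LYP-D3(BJ)/def2-SVP in the gas phase wherever nothing else is named, with each barrier counted from the minimum at the reactant end of the path. By bond order is meant the Wiberg bond order in the IAO basis, by charge the IAO charge.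

I watch C8-N9 and N6-C7 on the climb. At 25% of the stretch of the path in which the bonds change the electronic energy at B3LYP-D3(BJ)/def2-SVP in the gas phase is 8.9 kcal/mol above the minimum at the reactant end of the path, with C8-N9 at 1.79 Å (bond order 0.61), N6-C7 at 1.75 Å (0.65).

Where does the transition state lie? The transition state comes at 29% of the stretch of the path in which the bonds change.

The climb to it comes to a barrier of 9.1 kcal/mol in electronic energy above the minimum at the reactant end of the path at B3LYP-D3(BJ)/def2-SVP in the gas phase. Beside that number I put a barrier of 12.1 kcal/mol in electronic energy above the minimum at the reactant end of the path at ωB97M-V/def2-TZVP//B3LYP-D3(BJ)/def2-SVP in the gas phase.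

On the height, the blind forecast of 20.0 kcal/mol for the barrier in electronic energy above the minimum at the reactant end of the path at B3LYP-D3(BJ)/def2-SVP in the gas phase was 10.9 kcal/mol too high.

Now its place on the path. The blind forecast that the transition state would be early does not hold: judged by how far the bond changes have come, the transition state is central.

Do C8-N9 and N6-C7 change together or one after the other? The forecast that C8-N9 would change before N6-C7 along the path does not hold: along the path C8-N9 and N6-C7 change together. C8-N9 and N6-C7 are about equally far along at the transition state. Bond by bond, C8-N9 is half changed at 34% of the stretch of the path in which the bonds change, and N6-C7 is half changed at 36% of that stretch.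

How many stages does the path have? The blind forecast that the path would run in one stage holds: the path has a single stage.

I go past the saddle point and read C8-N9 and N6-C7 once more. At 74% of the stretch of the path in which the bonds change the electronic energy at B3LYP-D3(BJ)/def2-SVP in the gas phase is 10.6 kcal/mol below the minimum at the reactant end of the path, with C8-N9 at 2.26 Å (bond order 0.11), N6-C7 at 2.24 Å (0.12).

At 74% of that stretch the path is not yet at its end: the energy there lies 26.5 kcal/mol above the minimum at the product end of the path. The step closes with a reaction energy in electronic energy between the minima at the two ends of the path at B3LYP-D3(BJ)/def2-SVP in the gas phase that comes to -37.1 kcal/mol.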